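The bonds to make and break, with labels as drawn: `C[C:3]1=[CH:2][C@@H:4]2[C:10](=O)[O:1][C@H:6]1[C:9](Br)=[CH:11]2>>C[c:3]1[cH:2][cH:4][cH:11][c:9](Br)[cH:6]1.O=[C:10]=[O:1]`. The step drawn here, read from left to right, is a retro-Diels-Alder loss of carbon dioxide from the bicyclic adduct of a 2-pyrone and an alkyne.

Two bonds have to break, C4-C10 and C6-O1, and no bond forms between atoms that start out unbonded. Every other change is one of order, on a bond already drawn.

The reactant, `C[C:3]1=[CH:2][C@H:4]2[CH:11]=[C:9](Br)[C@@H:6]1[O:1][C:10]2=O`, has two bridgeheads, C4 and C6, each bearing one hydrogen and each drawn as a stereocentre. Three bridges of two atoms join them. C2 and C3 make one bridge, with a drawn double bond between them, C2 attached to C4 and C3 attached to C6. C11 and C9 make the second, again a drawn double bond, C11 attached to C4 and C9 attached to C6. C10 and O1 make the third, the cyclic ester link, with C10 attached to C4 and O1 attached to C6. Any two bridges close a six-membered ring, so the bicycle holds three six-membered rings.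

The methyl group stands on C3 and the bromine on C9, so both substituents sit next to C6. C2 and C11 each bear one hydrogen, and both sit next to C4. C10 bears the carbonyl oxygen and no hydrogen.

With C4-C10 and C6-O1 broken, the ester bridge leaves as one unit. O1-C10 rises to a double bond, and the carbonyl oxygen is already on C10, so this unit is carbon dioxide, `O=C=O`. In the remaining carbon ring, C4-C2, C4-C11, C3-C6 and C6-C9 gain double-bond character. C2-C3 and C11-C9 begin as the two drawn double bonds, and their bond order goes down.

What is new in `C[c:3]1[cH:2][cH:4][cH:11][c:9](Br)[cH:6]1` is the benzene ring over C2, C3, C6, C9, C11 and C4, with methyl on C3, bromine on C9 and one hydrogen on each of the other four ring atoms.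

Counted from the reactant at its lowest located minimum; in this class one molecule passes through the saddle point; all at B3LYP-D3(BJ)/def2-SVP, geometries and harmonic frequencies too, as an ideal gas at 298.15 K and 1 atm. A Gibbs free energy of activation adds to the electronic barrier the changes in zero-point energy, thermal enthalpy and, times minus the temperature, entropy. A correction of -2.1 kcal/mol leads from 16.3 kcal/mol in electronic energy to 14.2 kcal/mol in free energy. One molecule keeps its translation and nearly all its rotation: the entropy term alone comes to -0.4 kcal/mol. 163 reactions of the class are counted: their median correction is -1.9 kcal/mol, and four of five run from -2.2 kcal/mol to -1.5 kcal/mol; here it lies inside that range. Taking 1.9 kcal/mol off the electronic barrier of each of these reactions gave the one in free energy to within 0.4 kcal/mol in at least four cases in five: the margin to keep. What the median correction gives here, 14.4 kcal/mol, misses the computed 14.2 kcal/mol by 0.2 kcal/mol: inside the margin.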